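Bonds to make in `C/[CH:6]=[CH:8]/[CH:2]=[CH2:3].c1coc(C[CH:4]=[O:9])n1>>C[C@H:6]1[CH:8]=[CH:2][CH2:3][O:9][C@H:4]1Cc1ncco1`: C6-C4 and C3-O9, both new. Nothing drawn breaks outright; everything else is a change of bond order. C4-O9 drops to a single bond, C6-C8 drops to a single bond, C2-C3 drops to a single bond, and C8-C2 rises to a double bond. Reading the partners: C3 is the methylene end of the diene, C6 is the end that carries the methyl group, and C4 and O9 are the carbon and oxygen of the carbonyl group. C4 also carries the methylene link to the oxazole ring. No bond of that ring is made or lost. C3 joins O9 and C6 joins C4, so a six-membered ring closes, with C8-C2 as its one double bond.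

The step drawn here, read from left to right, is a hetero-Diels-Alder reaction of a diene with a heterodienophile.

The saddle point and the minima on both sides were optimised at B3LYP-D3(BJ)/def2-SVP, and each other level is a single point on those geometries. At the saddle point the reacting atoms form a ring of six atoms, and the shape is endo. Open for me: how high is the barrier at each level, what is the reaction energy at each, and how far does each barrier stand from the value at the geometry's own level?

The setting, unless another is named: electronic energy, B3LYP-D3(BJ)/def2-SVP, the gas phase, with a barrier measured from the separated molecules. To reach the saddle point, the molecules have to clear a 17.8 kcal/mol barrier above the separated molecules, in electronic energy at B3LYP-D3(BJ)/def2-SVP in the gas phase. The first single point brings a 27.6 kcal/mol barrier above the separated molecules, in electronic energy at B3LYP/6-31G(d)//B3LYP-D3(BJ)/def2-SVP in the gas phase. The second brings a 16.7 kcal/mol barrier above the separated molecules, in electronic energy at B3LYP-D3(BJ)/6-31G(d)//B3LYP-D3(BJ)/def2-SVP in the gas phase. Next comes an 18.5 kcal/mol barrier above the separated molecules, in electronic energy at PBE0-D3(BJ)/def2-TZVP//B3LYP-D3(BJ)/def2-SVP in the gas phase. The fourth single point brings a 22.4 kcal/mol barrier above the separated molecules, in electronic energy at ωB97X-D/6-311+G(d,p)//B3LYP-D3(BJ)/def2-SVP in the gas phase. The last of the six levels brings a 24.1 kcal/mol barrier above the separated molecules, in electronic energy at ωB97X-D/def2-TZVP//B3LYP-D3(BJ)/def2-SVP in the gas phase.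

Now the far end of the step, the ring product against the two starting molecules. The geometry's own level gives a reaction energy of -26.9 kcal/mol between the separate, relaxed molecules of the two sides, in electronic energy at B3LYP-D3(BJ)/def2-SVP in the gas phase. In the same order, the single points start with a reaction energy of -18.6 kcal/mol between the separate, relaxed molecules of the two sides, in electronic energy at B3LYP/6-31G(d)//B3LYP-D3(BJ)/def2-SVP in the gas phase. Then comes a reaction energy of -27.0 kcal/mol between the separate, relaxed molecules of the two sides, in electronic energy at B3LYP-D3(BJ)/6-31G(d)//B3LYP-D3(BJ)/def2-SVP in the gas phase. The third entry is a reaction energy of -29.8 kcal/mol between the separate, relaxed molecules of the two sides, in electronic energy at PBE0-D3(BJ)/def2-TZVP//B3LYP-D3(BJ)/def2-SVP in the gas phase. The fourth is a reaction energy of -27.7 kcal/mol between the separate, relaxed molecules of the two sides, in electronic energy at ωB97X-D/6-311+G(d,p)//B3LYP-D3(BJ)/def2-SVP in the gas phase. The closing entry is a reaction energy of -26.5 kcal/mol between the separate, relaxed molecules of the two sides, in electronic energy at ωB97X-D/def2-TZVP//B3LYP-D3(BJ)/def2-SVP in the gas phase.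

Back to the barrier, level by level, for the distance from the geometry's own value. To begin, with B3LYP-D3(BJ)/def2-SVP as the reference, B3LYP/6-31G(d)//B3LYP-D3(BJ)/def2-SVP gives a barrier, counted from the separated molecules, that is 9.8 kcal/mol higher, in electronic energy in the gas phase. Second, with B3LYP-D3(BJ)/def2-SVP as the reference, B3LYP-D3(BJ)/6-31G(d)//B3LYP-D3(BJ)/def2-SVP gives a barrier, counted from the separated molecules, that is 1.1 kcal/mol lower, in electronic energy in the gas phase. Third, with B3LYP-D3(BJ)/def2-SVP as the reference, PBE0-D3(BJ)/def2-TZVP//B3LYP-D3(BJ)/def2-SVP moves the barrier, counted from the separated molecules, by no more than 0.7 kcal/mol, in electronic energy in the gas phase: the two values count as about the same. Fourth, with B3LYP-D3(BJ)/def2-SVP as the reference, ωB97X-D/6-311+G(d,p)//B3LYP-D3(BJ)/def2-SVP gives a barrier, counted from the separated molecules, that is 4.6 kcal/mol higher, in electronic energy in the gas phase. Finally, with B3LYP-D3(BJ)/def2-SVP as the reference, ωB97X-D/def2-TZVP//B3LYP-D3(BJ)/def2-SVP gives a barrier, counted from the separated molecules, that is 6.3 kcal/mol higher, in electronic energy in the gas phase.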